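Notes on this one, starting from the drawing: `CCC[C@@:4]1(C)[CH2:3][N:9]1[N:8]=O>>CCC[C:4](C)=[CH2:3].O=[N+:8]=[N-:9]`. The reactant holds a three-membered ring of two carbons and one nitrogen. C4 is the substituted ring carbon and a stereocentre: it carries a methyl group and a propyl chain. C3 is a plain methylene end. N9, the ring nitrogen, carries the nitroso group, with N8 bonded directly to it and the oxygen on N8. On the right of the arrow the ring is gone. C4 and C3 now stand in an alkene, with the methyl group and the propyl chain still on C4, and N9, N8 and the oxygen have left as a separate molecule. As drawn, from left to right, this step is a cheletropic loss of nitrous oxide from an N-nitrosoaziridine.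

Reading the bonds off the two sides: two bonds break, C4-N9 and C3-N9. C4-C3 rises to a double bond, and N9-N8 rises to a double bond.

The saddle point and the minima on both sides were optimised at B3LYP-D3(BJ)/def2-SVP, in the gas phase. Every other level in these notes is a single point on those structures. Two things are open. How high is the barrier for this step, and what energy separates the two sides? And how far do those numbers differ from level to level?

Convention for what comes next: barriers are counted from the reactant at its lowest located minimum; unless something else is named they are given in electronic energy, in the gas phase, at B3LYP-D3(BJ)/def2-SVP. Starting where the structures were optimised, the calculation gives a barrier of 21.2 kcal/mol in electronic energy above the reactant at its lowest located minimum at B3LYP-D3(BJ)/def2-SVP in the gas phase. Between the two sides it finds a reaction energy of -22.5 kcal/mol in electronic energy between the separate, relaxed molecules of the two sides at B3LYP-D3(BJ)/def2-SVP in the gas phase.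

Next come the two levels that share one functional and differ in basis set. The first of this pair comes to a barrier of 26.5 kcal/mol in electronic energy above the reactant at its lowest located minimum at M06-2X/6-31G(d)//B3LYP-D3(BJ)/def2-SVP in the gas phase. For the two sides, the same single points yield a reaction energy of -15.2 kcal/mol in electronic energy between the separate, relaxed molecules of the two sides at M06-2X/6-31G(d)//B3LYP-D3(BJ)/def2-SVP in the gas phase. Going from B3LYP-D3(BJ)/def2-SVP to M06-2X/6-31G(d)//B3LYP-D3(BJ)/def2-SVP, in electronic energy in the gas phase, raises the barrier, counted from the reactant at its lowest located minimum, by 5.3 kcal/mol.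

Now the other basis set with that functional, which gives a barrier of 25.3 kcal/mol in electronic energy above the reactant at its lowest located minimum at M06-2X/def2-TZVP//B3LYP-D3(BJ)/def2-SVP in the gas phase. The two sides are separated by a reaction energy of -21.8 kcal/mol in electronic energy between the separate, relaxed molecules of the two sides at M06-2X/def2-TZVP//B3LYP-D3(BJ)/def2-SVP in the gas phase. Going from B3LYP-D3(BJ)/def2-SVP to M06-2X/def2-TZVP//B3LYP-D3(BJ)/def2-SVP, in electronic energy in the gas phase, raises the barrier, counted from the reactant at its lowest located minimum, by 4.1 kcal/mol.

A third functional closes the set, with a barrier of 28.2 kcal/mol in electronic energy above the reactant at its lowest located minimum at ωB97X-D/def2-SVP//B3LYP-D3(BJ)/def2-SVP in the gas phase. Its value for the two sides is a reaction energy of -17.3 kcal/mol in electronic energy between the separate, relaxed molecules of the two sides at ωB97X-D/def2-SVP//B3LYP-D3(BJ)/def2-SVP in the gas phase. Going from B3LYP-D3(BJ)/def2-SVP to ωB97X-D/def2-SVP//B3LYP-D3(BJ)/def2-SVP, in electronic energy in the gas phase, raises the barrier, counted from the reactant at its lowest located minimum, by 7.0 kcal/mol.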